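What can I read off this step from its structures alone? The reaction as drawn is `C[C@@H:4]1[CH2:9][C@@H:6]2[CH:10]=[CH:11][C@H:2]1[CH:7]=[CH:3]2>>C[CH:4]=[CH2:9].[cH:6]1[cH:10][cH:11][cH:2][cH:7][cH:3]1`. A methyl group sits on C4, which also carries one hydrogen, and C9 beside it is a methylene carbon. C6 and C2, the two bridgehead carbons, each carry one hydrogen and no further substituent. The step drawn here, read from left to right, is a retro-Diels-Alder loss of an alkene from a bicyclooctadiene to an arene. On the left stands one molecule, the methyl-substituted bicyclooctadiene `C[C@@H:4]1[CH2:9][C@H:6]2[CH:3]=[CH:7][C@@H:2]1[CH:11]=[CH:10]2`. On the right stand two molecules, propene `[CH2:9]=[CH:4]C` and benzene `[cH:6]1[cH:10][cH:11][cH:2][cH:7][cH:3]1`. Two bonds break, C6-C9 and C2-C4, each between a bridgehead and a carbon of the saturated bridge. C4-C9 rises to a double bond, and in propene the methyl group stands on C4, with C9 as the methylene end. The six carbons C6, C10, C11, C2, C7 and C3 make up the ring of benzene. A reaction energy here is the product side's energy less the reactant side's, taken between the separate, relaxed molecules of the two sides; in this class one molecule becomes two; geometries, harmonic frequencies and energies are all computed at B3LYP-D3(BJ)/def2-SVP in the gas phase. For this step the calculation gives a reaction energy of -6.5 kcal/mol in electronic energy and of -10.4 kcal/mol with zero-point energy: its correction is -3.9 kcal/mol. Every vibration keeps some energy even at absolute zero, its zero-point energy; one molecule ends as two, so some vibrations have turned into free motion, and the product side holds less zero-point energy. For the 8,144 computed steps of whatever class in which one molecule becomes two, the largest with 24 non-hydrogen atoms, the middle one of the corrections is -3.8 kcal/mol; four in five stay between -5.0 kcal/mol and -2.4 kcal/mol; so a step of no known class is estimated by its electronic reaction energy less 3.8 kcal/mol, with 1.4 kcal/mol as the margin. -4.4 kcal/mol is the median correction of 149 counted steps of this one class; four in five of them lie from -4.9 kcal/mol to -3.6 kcal/mol; the step told here stands inside that range. The reaction energy with zero-point energy of a further step of this class is estimated by its electronic reaction energy less 4.4 kcal/mol, the margin being 0.8 kcal/mol, as far as that range reaches from the median; such a margin covers the correction alone and says nothing of how accurate either reaction energy is. The coarser rule, worked on this step, gives -10.3 kcal/mol where the calculation has -10.4 kcal/mol: 0.1 kcal/mol apart, inside the coarser rule's margin of 1.4 kcal/mol. With the class's median instead, -6.5 kcal/mol less 4.4 kcal/mol makes -10.9 kcal/mol, 0.5 kcal/mol away from the computed -10.4 kcal/mol, inside the class's margin of 0.8 kcal/mol; here the coarser rule comes nearer.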